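Which bonds change in `CS[C:5](=[S:3])[O:9][CH2:1][CH2:4]OC(C)C>>CS[C:5]([SH:3])=[O:9].CC(C)O[CH:4]=[CH2:1]`, and what can I take from its barrier for a next step of the same kind?

As drawn, from left to right, this step is a Chugaev elimination.

Two bonds have to break and one has to form: C1-O9 and H4-C4 break, and H4-S3 forms. Three further bonds change their order: C4-C1 rises to a double bond, O9-C5 rises to a double bond, and C5-S3 drops to a single bond.

Now let us place those atoms in the reactant, a xanthate ester. C5 is the central carbon of the xanthate group: it carries a methylthio group, a double bond to S3 and a single bond to O9. O9 joins C5 to the methylene carbon C1. C1 is bonded to C4, a second methylene carbon, and C4 bears H4, one further hydrogen and an isopropoxy group, attached through its oxygen. So the chain runs from S3 through C5, O9 and C1 to C4, and H4 sits on C4.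

S3 takes H4 from C4, and C1 gives up O9. At the saddle point the reacting atoms S3, C5, O9, C1, C4 and H4 form a ring of six atoms. The methylthio group stays on C5 and the isopropoxy group stays on C4; neither has a bond that changes in this step.

Two molecules come out of the step. In one, C5 is a carbonyl carbon bearing O9, and S3 is a thiol sulfur bearing the former H4. The other is isopropyl vinyl ether, whose C4-C1 double bond has the isopropoxy group and one hydrogen on C4 and two hydrogens on C1.

The geometries come from B3LYP-D3(BJ)/def2-SVP; the barriers, electronic energies in the gas phase, count from the reactant at its lowest located minimum. -1.5 kcal/mol: by so much this step's barrier moves from M06-2X/def2-TZVP, 48.9 kcal/mol, to ωB97M-V/def2-TZVP, 47.4 kcal/mol. The 105 steps of its class computed alike show -1.6 kcal/mol in the median for that change, eight of ten between -2.0 kcal/mol and -1.1 kcal/mol: this step lies inside that span. What to allow for on a next step of this class computed alike: 0.5 kcal/mol around the barrier at M06-2X/def2-TZVP with the class's median added, as in eight of ten or more of these steps. This step's own sum, 47.3 kcal/mol, misses its barrier at ωB97M-V/def2-TZVP by 0.1 kcal/mol: within the allowance; taken as it is, the barrier at M06-2X/def2-TZVP misses that at ωB97M-V/def2-TZVP by 1.5 kcal/mol; this step is one of the 105 steps counted.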